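Following the step `CO[B:5](OC)[CH2:7]/[CH:6]=[CH:9]/C.FC[CH:3]=[O:1]>>CO[B:5](OC)[O:1][C@H:3](CF)[C@@H:9](C)[CH:6]=[CH2:7]` from the reactant end to the product end, state which bonds change, how high the barrier is and where the transition state lies.

Two bonds have to be made and one has to be broken: C9-C3 forms, B5-O1 forms and C7-B5 breaks. In the drawing, C7 is the methylene carbon on boron, C6 and C9 are the two alkene carbons next along the chain, and C9 carries the methyl group. On the partner, C3 is the aldehyde carbon, which carries the fluoromethyl group, and O1 is its oxygen. B5 keeps its two methoxy groups on both sides of the arrow. Around the new bonds, C6-C7 rises to a double bond, C9-C6 drops to a single bond and O1-C3 drops to a single bond.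

The step drawn here, read from left to right, is an allylboration of an aldehyde.

In the calculation the reacting atoms form a ring of six atoms at the transition state, and that ring is a chair. For what comes next, energies are given in electronic energy at B3LYP-D3(BJ)/def2-SVP in the gas phase, unless something else is named, and a barrier is counted from the complex of the two partners. Likewise, charges are IAO charges and bond orders are Wiberg bond orders in the IAO basis.

The pairs to watch along the path are C9 and C3, B5 and O1, and C7 and B5. In the calculation, at 1% of the stretch of the path in which the bonds change the electronic energy at B3LYP-D3(BJ)/def2-SVP in the gas phase is 3.0 kcal/mol above the complex of the two partners, with C9-C3 at 2.89 Å (bond order 0.04), B5-O1 at 2.20 Å (0.16), C7-B5 at 1.61 Å (0.91).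

Where does the transition state lie, counted along the stretch in which C9-C3, B5-O1 and C7-B5 change? The transition state lies at 47% of the stretch of the path in which the bonds change. How high does the energy stand at that saddle point for C9-C3, B5-O1 and C7-B5? The calculation gives a barrier of 9.1 kcal/mol in electronic energy above the complex of the two partners at B3LYP-D3(BJ)/def2-SVP in the gas phase. Beside it comes a barrier of 13.0 kcal/mol in electronic energy above the complex of the two partners at ωB97M-V/def2-TZVP//B3LYP-D3(BJ)/def2-SVP in the gas phase.

How far have the changes at C9-C3, B5-O1 and C7-B5 come at the transition state? Judged by how far the bond changes have come, the transition state is early. Of the two new bonds, B5-O1 and C9-C3, which has come further there? At the transition state, B5-O1 is further along than C9-C3. And how does B5-O1 stand against C7-B5 at that same point? At the transition state, B5-O1 is further along than C7-B5.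

Do B5-O1 and C7-B5 change together or one after the other? Along the path C7-B5 lags behind B5-O1. For the two bonds at B5, B5-O1 reaches half of its change at 41% of the stretch of the path in which the bonds change, and C7-B5 reaches half of its change at 64% of that stretch. Where does C9-C3 stand on the same scale? C9-C3 reaches half of its change at 59% of that stretch. Across the changes at B5, C3 and C9, the path has a single stage.

Now look at C9-C3, B5-O1 and C7-B5 once more. At 99% of the stretch of the path in which the bonds change the electronic energy at B3LYP-D3(BJ)/def2-SVP in the gas phase is 22.7 kcal/mol below the complex of the two partners, with C9-C3 at 1.57 Å (bond order 0.94), B5-O1 at 1.39 Å (1.04), C7-B5 at 2.40 Å (0.10). At 99% of that stretch the path is not yet at its end: the energy there lies 13.9 kcal/mol above the minimum at the product end of the path. The step has a reaction energy of -36.6 kcal/mol in electronic energy between the minima at the two ends of the path at B3LYP-D3(BJ)/def2-SVP in the gas phase.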